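Which bonds have to be made and broken in `CC[S@@:1](=O)[O:6][CH2:5][C:7]#[C:9]C#N>>CC[S:1](=O)(=[O:6])[C:9](C#N)=[C:7]=[CH2:5]`? C9-S1 has to form, and C5-O6 has to break. The step drawn here, read from left to right, is a [2,3] rearrangement of a propargyl sulfinate to an allenyl sulfone.

What are you looking at on the left? S1 carries an ethyl group, an unlabelled oxo oxygen and O6, and it is drawn with a defined configuration. O6 links S1 to the methylene carbon C5. C5 is bonded to C7, a triple bond joins C7 to C9, and C9 carries the cyano group. Which atoms take part in the reorganisation? At the saddle point, S1, O6, C5, C7 and C9 form a ring of five atoms. And what is new on the right? O6-S1 rises to a double bond, so S1 bears two oxo oxygens, and C9-S1 is the new bond to carbon. C7-C5 rises to a double bond. C9-C7, a triple bond on the left, is drawn double on the right. You now have an allene running from C9 through C7 to a methylene end at C5, and C9 bears S1 beside its cyano group.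

Barriers from the reactant at its lowest located minimum, in electronic energy, in the gas phase, on geometries optimised at B3LYP-D3(BJ)/def2-SVP. At M06-2X/def2-TZVP this step's barrier is 31.8 kcal/mol, at ωB97M-V/def2-TZVP 28.0 kcal/mol: a move by -3.8 kcal/mol. Eight of ten of the 85 steps of its class computed alike show a move between -3.8 kcal/mol and -1.9 kcal/mol, with a median of -2.7 kcal/mol: this step lies at the lower edge of that span. For a next step computed alike expect the barrier at ωB97M-V/def2-TZVP within 1.1 kcal/mol of its barrier at M06-2X/def2-TZVP plus the class's median: in eight of ten cases or more a counted step stayed within the allowance. With nothing added this step's barriers at M06-2X/def2-TZVP and at ωB97M-V/def2-TZVP lie 3.8 kcal/mol apart; the sum comes to 29.1 kcal/mol with the median, 1.1 kcal/mol away: within the allowance. The 85 steps counted include this step.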